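`[H]/[N:5]=[NH+:3]/[CH2-:4].[H][H]`

Two bonds have to be made and one has to be broken: C4-Ha forms, N5-Hb forms, and Hb-Ha breaks. That, with N3-N5 dropping from a double to a single bond, is all the drawing asks for when the three-atom unit `[H]/[N:5]=[NH+:3]/[CH2-:4]` takes up dihydrogen, `[H][H]`, to give the hydrazine `[NH2:5][NH:3][CH3:4]`.

Look at the skeleton. C4 is a methylene end carrying a formal negative charge, N3 in the middle carries the formal positive charge, and N5 at the other end is drawn with a double bond to N3. In the product every atom is neutral and the chain C4, N3, N5 is drawn with single bonds only. One hydrogen atom of the dihydrogen, Ha, ends up on carbon; its partner, Hb, ends up on the terminal nitrogen. Counting round, C4, N3, N5, Hb and Ha make a ring of five atoms at the transition state.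

The drawing leaves several things open. How do the three changing bonds stand near the start of the path, and again past the top? Where on the path does the transition state lie? Do the bonds change in a single sweep or in separate phases? How high is the barrier?

Two conventions are needed to read what comes. On bonding, by bond order is meant the Wiberg bond order in the IAO basis. On energies, unless something else is named, an energy here is an electronic energy at B3LYP-D3(BJ)/def2-SVP in the gas phase, and a barrier is counted from the complex of the two partners.

Start at the reactant end, with an eye on the distances from Ha to carbon and from Hb to nitrogen, and on the bond inside the dihydrogen. The calculation gives a point where, 3% into the stretch of the path in which the bonds change, the electronic energy at B3LYP-D3(BJ)/def2-SVP in the gas phase stands at 4.5 kcal/mol above the complex of the two partners; C4-Ha is 2.31 Å long (bond order 0.05), N5-Hb is 1.97 Å long (0.09), Hb-Ha is 0.81 Å long (0.90).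

The next thing to ask is where the top of the hill is. According to the calculation, the transition state lies at 57% of the stretch of the path in which the bonds change. As a description of that saddle point, judged by how far the bond changes have come, the transition state is central.

What about the breaking bond and the new bond to nitrogen, both of which involve Hb? The calculation finds that Hb-Ha and N5-Hb are about equally far along at the transition state. On the shape of the whole event, along the path the bonds change in one stage.

Now move beyond the saddle point and look at the same three contacts again, the two new bonds to hydrogen and what is left between Hb and Ha. The calculation gives a point where, 72% into the stretch of the path in which the bonds change, the electronic energy at B3LYP-D3(BJ)/def2-SVP in the gas phase stands at 10.9 kcal/mol above the complex of the two partners; C4-Ha is 1.55 Å long (bond order 0.59), N5-Hb is 1.30 Å long (0.64), Hb-Ha is 1.16 Å long (0.28).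

That leaves the height of the hill, the number a chemist asks for when weighing up a hydrogen uptake like this. For the climb along this path the calculation gives a 17.1 kcal/mol barrier in electronic energy above the complex of the two partners at B3LYP-D3(BJ)/def2-SVP in the gas phase. On the same geometries, the second method gives an 18.8 kcal/mol barrier in electronic energy above the complex of the two partners at ωB97M-V/def2-TZVP//B3LYP-D3(BJ)/def2-SVP in the gas phase.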